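Note to self: read the groups off the drawing. The reaction is `[H]/N=[CH:6]\[C:8](=[O:3])[N:1](C)CC>>[O+:3]#[C-:8].[H]/N=[CH:6]\[N:1](C)CC`. N1 is an amide nitrogen with a methyl group, an ethyl group and C8 on it. C8 is the carbonyl carbon, double-bonded to O3 and joined on its other side to C6. C6 carries one hydrogen and is the carbon of an imine, whose nitrogen bears a hydrogen of its own.

The class of this step gathers steps that start from one molecule, drawn from a public data set and recomputed at one level, in each of which, as here, a carbon-nitrogen bond forms, a carbon-carbon bond breaks, a carbon-nitrogen bond breaks and a carbon-oxygen double bond becomes a triple bond. In the steps of one class the same bonds change and the same ones share an atom; the members have at most 10 non-hydrogen atoms.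

So the reactant `[H]/N=[CH:6]\[C:8](=[O:3])[N:1](C)CC` is one open-chain molecule, and two molecules stand on the product side: carbon monoxide, `[C-:8]#[O+:3]`, and the amidine `[H]/N=[CH:6]\[N:1](C)CC`. C8-C6 breaks and N1-C8 breaks, and those are the two single bonds that held C8 in the chain. C8 keeps O3 as its one neighbour. C8-O3 rises to a triple bond, drawn with a positive charge on O3 and a negative charge on C8. N1-C6 is the new bond. It puts N1, with its methyl and ethyl groups, directly on C6, which now bears N1, its hydrogen and the imine nitrogen. At the saddle point, three of the four labelled atoms form a ring, and the other labelled atom lies outside it.

Both barriers count from the minimum at the reactant end of the path, at B3LYP-D3(BJ)/def2-SVP, with geometries and harmonic frequencies of that level, as an ideal gas at 298.15 K and 1 atm; in this class one molecule passes through the saddle point. Three terms lead from the electronic barrier to the free energy of activation: zero-point energy, thermal enthalpy, and minus the temperature times the entropy, each as a change. -3.1 kcal/mol: that is the correction of this step, whose barrier is 78.1 kcal/mol in electronic energy and 75.0 kcal/mol in free energy. The class is counted over 61 steps: their median correction is -2.4 kcal/mol, and four in five of them fall between -3.4 kcal/mol and -1.4 kcal/mol; the step told here lies inside that range. A margin of 1.0 kcal/mol around the electronic barrier less 2.4 kcal/mol took in at least four in five of these steps: keep it for a further step. On this step the rule predicts 75.7 kcal/mol, the calculation finds 75.0 kcal/mol, 0.7 kcal/mol away, inside the margin.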